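Take the two molecules as drawn, and read them at the atoms that will react. One partner is `c1ccc([C:9]#[N+:4][CH2-:6])cc1`. Walk along its three-atom chain: C9 carries a phenyl ring, N4 carries the formal plus charge, and C6, a methylene end, carries the formal minus charge and two hydrogens. The other partner is `c1cc([C:3]#[CH:5])co1`, with a carbon-carbon triple bond between C3 and C5. What sits on those two carbons? C3 carries a furan ring, joined through a ring carbon that is not next to the ring oxygen, and C5 carries one hydrogen. You now have a chain with one substituted end and one unsubstituted end, and a triple bond with the same two kinds of end.

What can those ends do with each other? Each end of the chain can bond to an end of the triple bond, and you can draw two pairings. On the substituted carbon at substituted carbon path, drawn as `c1ccc([C:9]#[N+:4][CH2-:6])cc1.c1cc([C:3]#[CH:5])co1>>c1ccc([C:9]2=[N:4][CH2:6][CH:5]=[C:3]2c2ccoc2)cc1`, C9-C3 forms and C6-C5 forms. The product is `C1=C(c2ccoc2)C(c2ccccc2)=NC1`, with the phenyl ring and the furan ring on neighbouring ring carbons. On the substituted carbon at unsubstituted carbon path, drawn as `c1ccc([C:9]#[N+:4][CH2-:6])cc1.c1cc([C:3]#[CH:5])co1>>c1ccc([C:9]2=[N:4][CH2:6][C:3](c3ccoc3)=[CH:5]2)cc1`, C9-C5 forms and C6-C3 forms. The product is `[CH:5]1=[C:3](c2ccoc2)[CH2:6][N:4]=[C:9]1c1ccccc1`, where C5 stands between the two carbons that carry the rings.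

Notice what the two drawings share. Each product is a five-membered ring with one nitrogen in it. In each, N4 is doubly bonded to C9, C3 and C5 share a double bond, C6 is a ring methylene bonded to N4, and the formal charges are gone. Both aromatic substituents come through untouched as drawn. The difference lies in one thing: which end of the triple bond meets which end of the chain.

That leaves you with open questions. How far have the new bonds come at each transition state? How high is each barrier? And how do the two products compare?

Begin with the bonds, and with a definition: by bond order is meant the Wiberg bond order in the IAO basis, at B3LYP-D3(BJ)/def2-SVP. How far along is the pairing of substituted carbon with substituted carbon? C9-C3 has made 16% of its change in bond order at the transition state of the substituted carbon at substituted carbon path, and C6-C5 has made 22% of its change in bond order. Now swap the ends of the triple bond. C9-C5 has made 20% of its change in bond order at the transition state of the substituted carbon at unsubstituted carbon path, and C6-C3 has made 17% of its change in bond order. Where do these saddle points lie along their paths? The transition state is early in both paths. Set the two side by side and you find that the two paths are about the same in the mean share of their change in bond order that the two forming bonds have made and the synchronicity, all at the transition state.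

Now for the heights, and here is the convention for every energy you will meet: the level is ωB97M-V/def2-TZVP//B3LYP-D3(BJ)/def2-SVP in the gas phase and the energies are given in electronic energy, unless something else is named; a barrier is counted from the separated molecules. How high are the two barriers, then? From the substituted carbon at unsubstituted carbon path to the substituted carbon at substituted carbon path the barrier in electronic energy above the separated molecules at ωB97M-V/def2-TZVP//B3LYP-D3(BJ)/def2-SVP in the gas phase goes down by 1.6 kcal/mol, from 9.2 kcal/mol to 7.6 kcal/mol. With both numbers in front of you, the substituted carbon at substituted carbon path is favoured over the substituted carbon at unsubstituted carbon path, of the paths computed.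

What about the products, the two rings you drew? The reaction energy in electronic energy between the separate, relaxed molecules of the two sides at ωB97M-V/def2-TZVP//B3LYP-D3(BJ)/def2-SVP in the gas phase on the substituted carbon at substituted carbon path, -95.1 kcal/mol, is higher than that on the substituted carbon at unsubstituted carbon path, -97.7 kcal/mol.

One remaining pair of numbers is there for you to set beside that gap between the barriers. The barrier in electronic energy above the separated molecules at B3LYP-D3(BJ)/def2-SVP in the gas phase on the substituted carbon at substituted carbon path, 4.6 kcal/mol, is lower than that on the substituted carbon at unsubstituted carbon path, 5.9 kcal/mol.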